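Which bonds have to be made and broken in `COC(=O)[C:9]#[N+:7][N-:8]C.N#C/[CH:2]=[CH:4]/C#N>>COC(=O)[C:9]1=[N:7][N:8](C)[C@H:4](C#N)[C@H:2]1C#N`? As drawn, from left to right, this step is a 1,3-dipolar cycloaddition of a nitrile imine to an alkene. Count the new bonds and you get two: C9-C2 and N8-C4. And what gets broken? Look for a bond that disappears between left and right, and you find none. C9-N7 drops to a double bond, and C2-C4 drops to a single bond.

Which atoms come from which molecule? Take the nitrile imine `COC(=O)[C:9]#[N+:7][N-:8]C`. Its reacting chain runs C9, N7, N8. C9 carries the methyl ester group and is joined to N7 by a triple bond. N7 bears the formal positive charge and N8 the formal negative charge, and N8 also carries a methyl group. Now take the alkene `N#C/[CH:2]=[CH:4]/C#N`. C2 and C4 are joined by the double bond, each of them carries one hydrogen and one cyano group, and the two cyano groups are drawn trans across that double bond. Which end of the chain meets which alkene carbon? The labels tell you: C9 meets C2, and N8 meets C4.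

What do you have on the right? You have `COC(=O)[C:9]1=[N:7][N:8](C)[C@H:4](C#N)[C@H:2]1C#N`, a five-membered ring of C9, N7, N8, C4 and C2, and the formal charges are gone. C9 now bears the ester group, C2 and its double bond to N7. N8 now bears its methyl group, N7 and C4. C2 and C4 are now stereocentres, each with its hydrogen and its cyano group.

Both barriers are electronic energies in the gas phase, counted from the complex of the two partners, on geometries from B3LYP-D3(BJ)/def2-SVP. From the separated molecules this step's barrier at B3LYP-D3(BJ)/def2-SVP reads -4.2 kcal/mol: the minus sign means that the saddle point lies below them; they first bind to a complex 9.4 kcal/mol below them, and from that complex the barriers here are counted. One caution: in a basis of this size each partner borrows the other's basis functions once the two are close, which lowers the complex and the transition state by a few kcal/mol against the separated molecules (basis-set superposition). This step's barrier is 5.2 kcal/mol at B3LYP-D3(BJ)/def2-SVP and 6.5 kcal/mol at B3LYP-D3(BJ)/def2-TZVP: it moves by +1.3 kcal/mol. Over 285 steps of the class, computed alike, that change has a median of +0.7 kcal/mol; its middle eight tenths run from +0.1 kcal/mol to +1.5 kcal/mol: this step lies inside that span. Add the class's median to a barrier at B3LYP-D3(BJ)/def2-SVP: in eight of ten or more of these steps the sum lay within 0.8 kcal/mol of the barrier at B3LYP-D3(BJ)/def2-TZVP; on a next step of the class allow for as much. For this step the sum is 5.9 kcal/mol and the barrier at B3LYP-D3(BJ)/def2-TZVP 6.5 kcal/mol: 0.6 kcal/mol apart, within the allowance; without the median added the miss is 1.3 kcal/mol; this step is one of the 285 steps counted.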